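`OC(O)[OH:4].C=[CH:7][CH:1]=O`

H4-C7 and O4-C1 have to form and O4-H4 and C1-C7 have to break in this reaction: `OC(O)[OH:4].C=[CH:7][CH:1]=O>>O=[CH:1][O:4]C(O)O.C=[CH2:7]`. In this step a carbon-hydrogen bond forms, a carbon-oxygen bond forms, a carbon-carbon bond breaks and a hydrogen-oxygen bond breaks; the steps of its class, steps that start from two molecules, taken from a public data set and computed anew, all share this pattern of bonds between the same elements. Membership goes by the changing bonds and by which of them share an atom, not by what else the molecules bear; the largest member has 10 non-hydrogen atoms.

What are you looking at? One molecule, `OC(O)[OH:4]`, is a single carbon bearing three hydroxyl groups and one hydrogen. O4 is the oxygen of one of those hydroxyl groups, and H4 is the hydrogen on it. The other molecule, `C=[CH:7][CH:1]=O`, is an aldehyde on a three-carbon chain: a methylene end is double-bonded to C7, and C7 is singly bonded to the aldehyde carbon C1. What sits at the reacting atoms? C1 bears one hydrogen and a doubly bonded oxygen, C7 bears one hydrogen and the methylene end, and O4 bears the carbon with the three oxygens.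

Now take the changes. O4-H4 breaks and H4-C7 forms, which hands the hydroxyl hydrogen to C7. C1-C7 breaks and O4-C1 forms, which hands the aldehyde carbon to O4. At the saddle point, O4, H4, C7 and C1 form a ring of four atoms.

What comes out? In `O=[CH:1][O:4]C(O)O`, C1 now bears O4 through a new bond, and in `C=[CH2:7]`, C7 now bears the former H4.

Measured from the separated molecules, the two barriers share one level, B3LYP-D3(BJ)/def2-SVP in the gas phase, which also gave geometries and harmonic frequencies; in this class two molecules meet at the saddle point. Vibrations keep half a quantum each even at absolute zero: the zero-point energy; its change on the way to the saddle point goes into the barrier. In electronic energy the barrier is 55.2 kcal/mol, with zero-point energy 53.9 kcal/mol: this step's correction comes to -1.3 kcal/mol. -3.2 kcal/mol is the median correction over 66 of the class's steps, and -4.1 kcal/mol to -1.3 kcal/mol holds four in five of them; the step told here lies at the upper end of that range. A margin of 1.9 kcal/mol around the electronic barrier less 3.2 kcal/mol took in at least four in five of these steps: keep it for a further step. Checked on this step itself: 52.0 kcal/mol from the rule, 53.9 kcal/mol from the calculation, a distance of 1.9 kcal/mol, inside the margin. B3LYP-D3(BJ)/def2-SVP puts this step's electronic barrier too low: on the same geometries ωB97M-V/def2-TZVP gives 63.4 kcal/mol.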